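`c1ccc(C)[c:8]([O-:3])c1/N=N/[C@H]1C(C)=NC(=S)N(C1=O)n1c(c2ccccc2nc1CCl)=O.c1c(ccc(c1)[CH2:5][Br:6])F`

What does it cost O3 to take C5 from Br6?

The step as drawn: `c1ccc(C)[c:8]([O-:3])c1/N=N/[C@H]1C(C)=NC(=S)N(C1=O)n1c(c2ccccc2nc1CCl)=O.c1c(ccc(c1)[CH2:5][Br:6])F>>N1=C([C@H](/N=N/c2cccc([c:8]2[O:3][CH2:5]c2ccc(cc2)F)C)C(=O)N(n2c(CCl)nc3ccccc3c2=O)C1=S)C.[Br-:6]`

The step is a halide displacement at carbon by an aryloxide.

Reading the left side: the substrate carries the formal negative charge on O3, and O3 sits on the ring carbon C8. One ring neighbour of C8 bears a methyl group, and the other bears the azo link to the sulfur-bearing ring. The fluorobenzyl bromide has C5 as a methylene carbon between Br6 and the fluorinated ring, with the fluorine para to C5. On the right side O3 is bonded to C5, and bromide stands alone as an anion. So one bond forms, O3-C5, and one breaks, C5-Br6. The substrate's chloromethyl group also holds a carbon-halogen bond, and as drawn it is unchanged in the product.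

Open points for the saddle point: how stretched is C5-Br6, how close is O3 to C5, and how much bonding does each contact carry? Which partner gives up charge?

Distances come next. For the bond that breaks, the computation yields a C5-Br6 length of 1.98 Å at the reactant end. The saddle point shows O3-C5 at 2.05 Å and C5-Br6 at 2.48 Å at the transition state. The finished ether linkage has O3-C5 of length 1.45 Å in the path's last minimum.

How much bonding sits in the two contacts? A definition for these notes: the charges and the Wiberg bond orders were computed with GFN2-xTB. The optimised structure has an O3-C5 bond order of 0.27 at the saddle and a C5-Br6 bond order of 0.48.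

C8-O3 is drawn as a single bond on both sides. What does the computed bonding say about it? The same structure carries a C8-O3 bond order of 1.35.

Now the charge question: the substrate has given up charge at the transition state, and the fluorobenzyl bromide has taken up charge at the saddle point.

Back to the opening question, with the convention noted: the zero is the complex of the two partners, in gas-phase electronic energy, save where noted. The source of both geometries and energies is OrbMol v2, a neural network potential. The computation returns a barrier that comes to 14.1 kcal/mol. The path was traced from one initial conformer. The potential was trained to match ωB97M-V with def2-TZVPD.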